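Look at the two reactants, `C[C:3](=O)[OH:4]` and `OO[CH:6]=[CH2:9]`, and at the product, `C[C:3](=O)[CH:6](OO)[CH2:9][OH:4]`. The forecaster thought at once of a four-centre addition of the acid across the double bond of its partner. Let me put the bookkeeping on the board, and then we return to that thought.

Which bonds change? C3-C6 forms. O4-C9 forms as well. C3-O4 breaks. The drawn double bond C6-C9 drops to a single bond. The hydroxyl hydrogen is on O4 in the reactant and on O4 in the product. The four reacting atoms close a ring of four atoms at the saddle point.

Now the reasoning from the structures alone. The forecaster reasoned that a ring of only four atoms is geometrically awkward and orbitally disfavoured. It reasoned that the barrier should therefore stand well above that of an ordinary polar addition. The forecaster argued that cleaving the bond between carbonyl carbon and hydroxyl oxygen is costly, and that the product would repay this only in part. From that it expected a reaction close to thermoneutral, so the transition state should sit near the middle of the change.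

What about the two new bonds? The forecaster reasoned that carbon-carbon bonding between a trigonal carbonyl carbon and an alkene carbon begins at long range, so it expected that contact to be still rather long. The forecaster thought that the new carbon-oxygen contact would be somewhat the shorter of the two, since it judged oxygen the smaller atom.

Now you can set the still pictures side by side. What does the saddle point look like? The calculation gives C3-C6 at 1.86 Å and O4-C9 at 1.99 Å and C3-O4 at 1.62 Å at the transition state. So the guess that O4-C9 would be the shorter of the two new contacts does not hold. You need one convention here: charges are IAO charges and bond orders are Wiberg bond orders in the IAO basis, at B3LYP-D3(BJ)/def2-SVP on the data set's geometries. With that in hand, the calculation gives a C3-C6 bond order of 0.52 at the transition state and an O4-C9 bond order of 0.36. For the breaking bond it gives a C3-O4 bond order of 0.65, and for the former double bond a C6-C9 bond order of 1.28. How far has each new bond come? On that point, C3-C6 stands at 55% of its change in bond order, and O4-C9 stands at 36% of its change in bond order. For the bond that breaks, C3-O4 stands at 41% of its change in bond order. On the average, the three forming and breaking bonds have made 44% of their change in bond order on average. Comparing the two new bonds, at the transition state, C3-C6 is further along than O4-C9.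

How high is the saddle point? A word on conventions: what follows is electronic energy at B3LYP-D3/TZVP in the gas phase wherever nothing else is named, with each barrier counted from the separate reactants, each as the data set optimised it on its own. The energies are the RGD1 data set's own, at B3LYP-D3/TZVP; the set assigned the saddle point to this reaction with a trained classifier and reports no path followed from it at a DFT level; bond orders and charges are ours, at B3LYP-D3(BJ)/def2-SVP on the data set's geometries. The calculation gives a barrier of 51.5 kcal/mol in electronic energy at B3LYP-D3/TZVP in the gas phase (above the separate reactants, each as the data set optimised it on its own). Between the two sides it gives a reaction energy of -8.9 kcal/mol in electronic energy at B3LYP-D3/TZVP in the gas phase (between the molecules of the two sides, each as the data set optimised it on its own). For the way back it gives a reverse barrier of 60.4 kcal/mol in electronic energy at B3LYP-D3/TZVP in the gas phase (above the product as the data set optimised it on its own).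

Now go through the guesses with me, one at a time. On the barrier, the blind forecast of 55.0 kcal/mol for the barrier in electronic energy at B3LYP-D3/TZVP in the gas phase (above the separate reactants, each as the data set optimised it on its own) came out 3.5 kcal/mol too high. On where the saddle point stands, the blind forecast that the transition state would be central holds: the saddle point is central. On the new carbon-carbon contact, the blind forecast of 2.15 Å for C3-C6 at the transition state came out 0.29 Å too long. On the new carbon-oxygen contact, the forecast of 1.95 Å for O4-C9 came out 0.04 Å too short, which counts as a hit. A second calculation, at the more reliable ωB97M-V/def2-TZVP//B3LYP-D3(BJ)/def2-SVP and with each molecule at its lowest located minimum, gives this step a forward barrier of 59.6 kcal/mol.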